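The methoxymethyl member: `CC(=O)[N-:5]/[N+:1](C)=[N:4]/C.COC[CH:3]=[CH2:6]>>COC[C@H:3]1[N:4](C)[N:1](C)[N:5](C(C)=O)[CH2:6]1`

The cyclopropyl member: `CC(=O)[N-:5]/[N+:1](C)=[N:4]/C.C1CC1[CH:3]=[CH2:6]>>CC(=O)[N:5]1[N:1](C)[N:4](C)[C@@H:3](C2CC2)[CH2:6]1`

The two reactions drawn here belong to one class: read from left to right, each is a 1,3-dipolar cycloaddition of an azimine to an alkene.

One group differs between the two drawings: on C3 of the alkene, the methoxymethyl member carries a methoxymethyl group and the cyclopropyl member a cyclopropyl group. The azimine is the same molecule in both: a chain of three nitrogens with N1 in the middle and N4 and N5 at the ends. N5 bears an acetyl group and a negative formal charge, N1 bears a methyl group and a positive formal charge, and N4 bears a methyl group and is drawn double-bonded to N1. Each alkene is terminal, with C6 as its methylene end.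

Same bond changes in both reactions: N4-C3 and N5-C6 form, N4-N1 drops to a single bond, C3-C6 drops to a single bond, and no bond breaks as drawn. The changed group sits directly on C3, a reacting atom and one end of the new bond N4-C3. In the methoxymethyl group, a methylene links C3 to an ether oxygen that carries a methyl group. The cyclopropyl group is a three-membered carbon ring joined to C3 through one ring carbon.

Each product is a neutral, saturated five-membered ring of N5, N1, N4, C3 and C6, a triazolidine, and C3 is a stereocentre in it.

Which barrier is the lower is said only for gaps over 1.0 kcal/mol; every barrier below is computed at B3LYP-D3(BJ)/def2-SVP in the gas phase; the two barriers have one kind of zero: the separated molecules; both kinds of energy are asked on one set of geometries, optimised at B3LYP-D3(BJ)/def2-SVP, with the harmonic frequencies from there; the free energies are for 298.15 K, each molecule taken as an ideal gas at 1 atm; from two separated molecules a barrier in free energy also counts the free motion that is lost when the two move as one at the saddle point, which the electronic energy leaves out. Each member's transition state is the endo one; the exo paths are not compared here.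

In electronic energy one finds a barrier of 3.4 kcal/mol for the methoxymethyl member and of 7.7 kcal/mol for the cyclopropyl member: the methoxymethyl member has the lower one, by 4.3 kcal/mol.

In free energy the barrier is 19.6 kcal/mol for the methoxymethyl member and 23.4 kcal/mol for the cyclopropyl member, a gap of 3.8 kcal/mol with the methoxymethyl member as the lower.

With the change of the kind of energy the methoxymethyl member's barrier moves by +16.2 kcal/mol and the cyclopropyl member's by +15.7 kcal/mol; the cyclopropyl member's barrier less the methoxymethyl member's makes a gap of +4.3 kcal/mol before the change and of +3.8 kcal/mol after, a move of 0.5 kcal/mol.

Over 189 counted pairs, made of 162 reactions of this class, the sizes of the moves have these medians: 15.6 kcal/mol for a barrier, 0.5 kcal/mol for a gap; for eight of ten gaps the move is 1.0 kcal/mol or less; where the gap is called in electronic energy, in 117 pairs, the order holds in free energy in 98, turns in none and is too close to call in 19; this pair is one of those counted.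

When a further pair of the class is taken up, the gap in free energy is usually found within 1.0 kcal/mol of the gap in electronic energy; against a gap's 0.5 kcal/mol, a barrier's own median move is 15.6 kcal/mol: twice as much or more; what is counted is how the change of the kind of energy carries through a pair, not the error of the harmonic treatment.

Here the gap moves by 0.5 kcal/mol and so lies within the 1.0 kcal/mol that eight of ten keep; the methoxymethyl member has the lower barrier in electronic energy and in free energy alike: the order holds.

How often such an estimate holds was counted on some computed cases of the class; for further cases it may hold less often.

Outside that comparison, on the same geometries, the more reliable ωB97M-V/def2-TZVP gives electronic barriers of 12.1 kcal/mol for the methoxymethyl member and 15.3 kcal/mol for the cyclopropyl member.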